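Let us put the step on the board: `C[C:1]1(C)[C:4](=O)[O:2][C@H:8]1c1ncco1>>C[C:1](C)=[C:4]=O.c1coc([CH:8]=[O:2])n1`. Two bonds have to break, C1-C8 and O2-C4, and no bond forms between atoms that are apart in the reactant. C1-C4 gains double-bond character, and C8-O2 gains double-bond character. The four-membered ring of the reactant is made of C1, C4, O2 and C8. The two methyl groups stand on C1, and the five-membered ring with its nitrogen and oxygen stands on C8. Then C1 and C4 leave as the ketene `CC(C)=C=O`, and C8 and O2 leave as the carbonyl compound `O=Cc1ncco1`.

As drawn, from left to right, this step is a [2+2] cycloreversion of a beta-lactone to a ketene and a carbonyl compound.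

The structures tell us which atoms part company, but they give us no height. How high above the reactant does the saddle point stand? How much does that figure depend on the level we ask? And what does the reaction energy come to at each level?

We locate the saddle point and the minima on both sides at B3LYP-D3(BJ)/def2-SVP. Every other level on our board is a single point on those geometries. The level is B3LYP-D3(BJ)/def2-SVP in the gas phase and the energies are given in electronic energy, unless something else is named; a barrier is counted from the reactant at its lowest located minimum. For the climb to the saddle point, the calculation gives a 55.0 kcal/mol barrier in electronic energy above the reactant at its lowest located minimum at B3LYP-D3(BJ)/def2-SVP in the gas phase. For the step as a whole, we have a reaction energy in electronic energy between the separate, relaxed molecules of the two sides at B3LYP-D3(BJ)/def2-SVP in the gas phase that comes to 34.2 kcal/mol.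

Now we hold the geometries still and change the level, beginning with M06-2X/def2-TZVP. The climb comes out as a 61.5 kcal/mol barrier in electronic energy above the reactant at its lowest located minimum at M06-2X/def2-TZVP//B3LYP-D3(BJ)/def2-SVP in the gas phase. Going from B3LYP-D3(BJ)/def2-SVP to M06-2X/def2-TZVP//B3LYP-D3(BJ)/def2-SVP, in electronic energy in the gas phase, raises the barrier, counted from the reactant at its lowest located minimum, by 6.5 kcal/mol. Between the two sides of the step, we write down a reaction energy in electronic energy between the separate, relaxed molecules of the two sides at M06-2X/def2-TZVP//B3LYP-D3(BJ)/def2-SVP in the gas phase that comes to 34.3 kcal/mol.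

One single point remains, on those geometries again. This single point yields a 59.2 kcal/mol barrier in electronic energy above the reactant at its lowest located minimum at PBE0-D3(BJ)/def2-TZVP//B3LYP-D3(BJ)/def2-SVP in the gas phase. Going from B3LYP-D3(BJ)/def2-SVP to PBE0-D3(BJ)/def2-TZVP//B3LYP-D3(BJ)/def2-SVP, in electronic energy in the gas phase, raises the barrier, counted from the reactant at its lowest located minimum, by 4.2 kcal/mol. For the two sides of the step, the calculation closes with a reaction energy in electronic energy between the separate, relaxed molecules of the two sides at PBE0-D3(BJ)/def2-TZVP//B3LYP-D3(BJ)/def2-SVP in the gas phase that comes to 37.6 kcal/mol.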